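`COc1cccc([C:9]#[N+:8][N-:7][C:2](OC)=[O:3])c1`

In the reaction as drawn, C9 carries a phenyl ring with a methoxy group meta to it, and C2 carries a methoxy group and the carbonyl oxygen O3: `COc1cccc([C:9]#[N+:8][N-:7][C:2](OC)=[O:3])c1>>COc1cccc(-[c:9]2[o:3][c:2](OC)[n:7][n:8]2)c1`. The step drawn here, read from left to right, is a ring closure of an N-acyl nitrile imine to a 1,3,4-oxadiazole. The ring closes through the carbonyl oxygen of the alkoxycarbonyl group on nitrogen, not through that group's alkoxy oxygen.

What does the reactant look like between its two carbons? It is an open chain. C9 is triply bonded to N8, N8 is singly bonded to N7, and N7 is singly bonded to C2. N8 carries a formal positive charge and N7 a formal negative charge. Neither nitrogen carries a hydrogen or any further group.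

What is the product? It is a five-membered ring of one oxygen, two nitrogens and two carbons, attached to the phenyl ring, and its drawing has no formal charge. Within this ring, O3 stands between C2 and C9, and the two nitrogens link C2 to C9 along the other side.

Which bonds change between the labelled atoms? One bond forms: C9-O3 closes the ring. With the ring written in localised bonds, C2-O3 drops to a single bond and N7-C2 rises to a double bond. C9-N8, triple in the reactant, drops to a double bond.

Nothing was optimised in a solvent model: the gas-phase geometries are kept, and the energy in such a model is computed on them as they are; a barrier is counted from the reactant at its lowest located minimum; one level serves throughout, B3LYP-D3(BJ)/def2-SVP, and the energies are electronic. This step's barrier is 10.9 kcal/mol in the gas phase and 13.0 kcal/mol in a conductor-like polarizable continuum model of acetonitrile; the shift with the change of medium is +2.1 kcal/mol. With 134 steps of this class counted, the barrier shifts by a median of +1.5 kcal/mol, in eight of ten steps by +0.6 kcal/mol to +1.9 kcal/mol; this step, itself counted, lies above that span. With a further step of the class in view, the estimate of the barrier in the conductor-like model of acetonitrile is the value in the gas phase plus 1.5 kcal/mol, the margin being 0.9 kcal/mol, the farthest that the span runs from its median; that margin is on the change of medium alone; more than half of the median shift is margin here (0.9 kcal/mol of 1.5 kcal/mol): the direction carries to a further step, the size much less so. For the step at hand, 10.9 kcal/mol plus 1.5 kcal/mol gives 12.4 kcal/mol; computed in the conductor-like model of acetonitrile, the barrier is 13.0 kcal/mol; the gap, 0.6 kcal/mol, lies inside the margin; with nothing added the gap would be 2.1 kcal/mol; a step past the span's end nearer the median may still be inside the margin, which goes by the longer side.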